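`O=C1CC[N+:1](=[CH2:4])[N-:9]1.CO/[CH:3]=[CH:6]/C`

Two bonds have to be made, C4-C6 and N9-C3, and the drawing is the place to check them: `O=C1CC[N+:1](=[CH2:4])[N-:9]1.CO/[CH:3]=[CH:6]/C>>CO[C@H:3]1[N:9]2C(=O)CC[N:1]2[CH2:4][C@@H:6]1C`. The step drawn here, read from left to right, is a 1,3-dipolar cycloaddition of an azomethine imine to an alkene.

Check the atoms one by one. The ring on the left carries a carbonyl group, and its carbonyl carbon is bonded to N9, which bears the formal minus charge. N9 is bonded to N1, which bears the formal plus charge and a double bond to the methylene carbon C4. The alkene has C3 and C6 joined by a double bond; C3 bears the methoxy group, C6 the methyl group. So C4, the methylene end, meets C6, the carbon with the methyl group, and N9 meets C3, the carbon with the methoxy group. Nothing has to leave: every atom on the left is still there on the right. As drawn, C4-N1 drops to a single bond, and C6-C3 drops to a single bond. C3, N9, N1, C4 and C6 become the atoms of one new ring, which shares N1 and N9 with the old ring. The transition state on this path is exo, with methyl as the reference group.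

Heights and distances are for the calculation to supply, and two conventions come with them. Unless the sentence names something else, read every energy as electronic energy at B3LYP-D3(BJ)/def2-SVP in the gas phase and every barrier as measured from the complex of the two partners. By bond order is meant the Wiberg bond order in the IAO basis.

Where on the way does the top of the climb stand? The transition state lies at 38% of the stretch of the path in which the bonds change. How long are C4-C6 and N9-C3 at that top? 38% into the stretch of the path in which the bonds change, the electronic energy at B3LYP-D3(BJ)/def2-SVP in the gas phase stands at 13.9 kcal/mol above the complex of the two partners; C4-C6 is 2.05 Å long (bond order 0.46), N9-C3 is 2.45 Å long (0.22). How high is it? The computed answer is a 13.9 kcal/mol barrier at B3LYP-D3(BJ)/def2-SVP in the gas phase, in electronic energy, above the complex of the two partners. Beside it stands a 17.6 kcal/mol barrier at ωB97M-V/def2-TZVP//B3LYP-D3(BJ)/def2-SVP in the gas phase, in electronic energy, above the complex of the two partners.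

Now hold C4-C6 against N9-C3. Do the two new bonds change together, or one after the other? Along the path N9-C3 lags behind C4-C6. Which points of the stretch mark the midpoint of each bond's change? C4-C6 has made half of its change by 40% of the stretch of the path in which the bonds change, and N9-C3 has made half of its change by 65% of that stretch. And how far have the bond changes come at the transition state? Judged by how far the bond changes have come at the transition state, 35% on average (under 40% early, over 60% late), the transition state is early; the per cent of the stretch says where it lies on the way, which is another measure. The path runs in one stage.

Back to the two atom pairs, N9 with C3 and C4 with C6. How long are C4-C6 and N9-C3 further along the path? 96% into the stretch of the path in which the bonds change, the electronic energy at B3LYP-D3(BJ)/def2-SVP in the gas phase stands at 15.6 kcal/mol below the complex of the two partners; C4-C6 is 1.56 Å long (bond order 0.96), N9-C3 is 1.68 Å long (0.81). The path goes on beyond the point at 96% of that stretch: the energy there is still 14.4 kcal/mol above the minimum at the product end of the path. Over the step as drawn, the calculation finds a -30.0 kcal/mol reaction energy at B3LYP-D3(BJ)/def2-SVP in the gas phase, in electronic energy, between the minima at the two ends of the path.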